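Question: in the step `C[C:4](C#N)=[N+:2]=[N-:1].C/[N:6]=[CH:7]/CC(F)(F)F>>C[C@@:4]1(C#N)[N:2]=[N:1][N:6](C)[C@@H:7]1CC(F)(F)F`, which bonds change between the labelled atoms, what barrier do two kinds of calculation give, and what does that say for a next step of the same class?

As drawn, C4 bears a methyl group and a cyano group and is doubly bonded to N2, which carries the formal positive charge, while the terminal N1 carries the formal negative charge. In the other molecule, C7 bears one hydrogen and a methylene that carries a trifluoromethyl group, and its neighbour N6 bears a methyl group, with C7-N6 drawn as a double bond. As drawn, from left to right, this step is a 1,3-dipolar cycloaddition of a diazo compound to an imine.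

The diazo compound `C[C:4](C#N)=[N+:2]=[N-:1]` brings three atoms to the step, C4, N2 and N1, and the imine `C/[N:6]=[CH:7]/CC(F)(F)F` brings two, C7 and N6. Two bonds form: C4-C7 joins the diazo carbon to the imine carbon, and N1-N6 joins the terminal diazo nitrogen to the imine nitrogen. No bond breaks as drawn. C4-N2 drops to a single bond, and C7-N6 drops to a single bond. N2-N1 is drawn as a double bond on both sides of the arrow.

What is new in the product `C[N:6]1[N:1]=[N:2][C@@:4](C)(C#N)[C@H:7]1CC(F)(F)F` is a five-membered ring of C4, N2, N1, N6 and C7, with its three nitrogens in a row and no formal charges left on them. C4 now bears the methyl group, the cyano group, N2 and C7; C7 bears its hydrogen, the methylene side chain, N6 and C4; N6 bears its methyl group, N1 and C7. Both C4 and C7 are drawn as stereocentres.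

Counted from the separated molecules: electronic energies, gas phase, geometries from B3LYP-D3(BJ)/def2-SVP throughout. At B3LYP-D3(BJ)/def2-SVP this step's barrier is 18.9 kcal/mol, at ωB97M-V/def2-TZVP 21.7 kcal/mol: a move by +2.8 kcal/mol. That move has a median of +3.2 kcal/mol in its class (54 steps computed alike) and runs from +2.0 kcal/mol to +4.2 kcal/mol in eight of ten: this step lies inside that span. A next step of this class computed alike: its barrier at B3LYP-D3(BJ)/def2-SVP plus the class's median, give or take 1.2 kcal/mol, is what to expect at ωB97M-V/def2-TZVP: it held in eight of ten or more of these steps. On this step itself 18.9 kcal/mol with the median added gives 22.1 kcal/mol, 0.4 kcal/mol from the 21.7 kcal/mol at ωB97M-V/def2-TZVP: within that allowance; taken as it is, the barrier at B3LYP-D3(BJ)/def2-SVP misses that at ωB97M-V/def2-TZVP by 2.8 kcal/mol; this step is itself among the 54 steps counted.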